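Student: When this diazo compound adds across the enol ether, where along the way does the energy peak, and how far have the two new bonds come there?

Tutor: Let us begin with what the drawings tell us. The first molecule is `[CH2:2]=[N+:9]=[N-:1]`. It is a chain of three heavy atoms: the methylene carbon C2, the central nitrogen N9 with a formal positive charge, and the terminal nitrogen N1 with a formal negative charge. C2 carries only hydrogens. The second molecule is `CO/[CH:6]=[CH:5]/C`. Its double bond joins C5 and C6. A methoxy group sits on C6 and a methyl group sits on C5, and the two groups are drawn on opposite sides of the double bond.

Now look at the product, `CO[C@@H:6]1[N:1]=[N:9][CH2:2][C@H:5]1C`. It is a ring of five atoms. Going round it we meet C6, N1, N9, C2 and C5. Two bonds are new. C2-C5 forms between the methylene carbon and the carbon with the methyl group. N1-C6 forms between the terminal nitrogen and the carbon with the methoxy group. C5-C6 drops to a single bond, and C2-N9 drops to a single bond as well. At the transition state the reacting atoms form a ring of five atoms.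

That leaves your questions open. How does the path run, in one go or with a stop on the way? Where on it is the top? How high is the top?

We need two conventions. On energies, barriers are counted from the complex of the two partners; unless something else is named they are given in electronic energy, in the gas phase, at B3LYP-D3(BJ)/def2-SVP. On bonding, the bond orders are of Wiberg's kind, in the IAO basis.

As for the course of the path, the path has a single stage.

Start at the reactant end and look at the two gaps that have to close, one at each end of the three-atom chain. In the calculation, at 2% of the stretch of the path in which the bonds change the electronic energy at B3LYP-D3(BJ)/def2-SVP in the gas phase is 10.8 kcal/mol above the complex of the two partners, with C2-C5 at 2.62 Å (bond order 0.06), N1-C6 at 2.66 Å (0.05).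

Where is the top? By the computed path, the transition state lies at 33% of the stretch of the path in which the bonds change, and judged by how far the bond changes have come, the transition state is early. How high is it? The saddle point stands for a barrier of 20.6 kcal/mol in electronic energy above the complex of the two partners at B3LYP-D3(BJ)/def2-SVP in the gas phase. A single-point energy on the same geometry yields a barrier of 23.2 kcal/mol in electronic energy above the complex of the two partners at ωB97M-V/def2-TZVP//B3LYP-D3(BJ)/def2-SVP in the gas phase.

Next, move past the top and watch the same two contacts again, together with the energy. There, at 52% of the stretch of the path in which the bonds change the electronic energy at B3LYP-D3(BJ)/def2-SVP in the gas phase is 14.2 kcal/mol above the complex of the two partners, with C2-C5 at 1.95 Å (bond order 0.68), N1-C6 at 2.23 Å (0.48).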